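`[CH:8]#[N+:4][O-:6].FC(F)[C:5](C(F)(F)F)=[O:7]`

The ring in which the bonds change has five atoms, C8, N4, O6, C5 and O7, and the reaction as drawn carries all of their labels: `[CH:8]#[N+:4][O-:6].FC(F)[C:5](C(F)(F)F)=[O:7]>>FC(F)[C@:5]1(C(F)(F)F)[O:6][N:4]=[CH:8][O:7]1`. As drawn, from left to right, this step is a 1,3-dipolar cycloaddition of a nitrile oxide to a carbonyl group. The left side holds two molecules. One of them, `[CH:8]#[N+:4][O-:6]`, is the nitrile oxide: a chain of C8, N4 and O6, with a triple bond between C8 and N4, a formal plus charge on N4 and a formal minus charge on O6. Its only substituent is the hydrogen on C8. The other, `FC(F)[C:5](C(F)(F)F)=[O:7]`, is a ketone whose carbonyl carbon C5 is double-bonded to O7 and carries a difluoromethyl group and a trifluoromethyl group. The right side holds one molecule, `FC(F)[C@:5]1(C(F)(F)F)[O:6][N:4]=[CH:8][O:7]1`, with the five atoms closed into a ring. C8-O7 is a new bond, joining the end carbon of the nitrile oxide to the carbonyl oxygen. O6-C5 is the other new bond, joining the oxygen of the nitrile oxide to the carbonyl carbon. C8-N4 drops from a triple to a double bond, and O7-C5 drops to a single bond. The formal charges on N4 and O6 are gone. On the product side C5 is a stereocentre, drawn with one definite configuration. The geometries, the harmonic frequencies and the energies all come from one level, B3LYP-D3(BJ)/def2-SVP in the gas phase; the class is one in which two molecules become one; both reaction energies are taken between the separate, relaxed molecules of the two sides, the reactant side's energy being taken off the product side's; for the free energies every species is an ideal gas at 1 atm and 298.15 K; the entropy term is minus the temperature times the change of entropy, product side less reactant side, a plus sign for entropy lost. A correction of +17.0 kcal/mol leads from this step's reaction energy of -38.3 kcal/mol in electronic energy to -21.3 kcal/mol in free energy. +14.2 kcal/mol is the entropy term by itself: two freely moving molecules have become one, which trades translation and rotation for vibration; what is left of the correction, +2.8 kcal/mol, is zero-point energy and thermal enthalpy. Taking every class together, over 30,148 computed steps in which two molecules become one, none larger than 28 non-hydrogen atoms, the corrections have their median at +18.1 kcal/mol; +16.0 kcal/mol to +19.8 kcal/mol holds four in five; a step of an unknown class can go by the rule by the count of molecules: add 18.1 kcal/mol to its electronic reaction energy, with a margin of 2.1 kcal/mol. The margin is too narrow for some kinds of joining, though, whose correction is only about 15 kcal/mol. For the 75 steps counted in this class alone the correction has a median of +17.4 kcal/mol and spans +16.2 kcal/mol to +18.4 kcal/mol in four cases of five; the step told here stands inside that range. On a further step of the class the estimate of the reaction energy in free energy is its electronic reaction energy plus 17.4 kcal/mol, with a margin of 1.2 kcal/mol, which is that range's greatest distance from the median and holds at least four in five of the counted corrections; neither margin says how accurate a reaction energy is at this level: each measures the spread of the correction. This step by the count of molecules: -20.2 kcal/mol, against -21.3 kcal/mol from the calculation, a gap of 1.1 kcal/mol, inside the count's margin of 2.1 kcal/mol. The class's rule on this step: -38.3 kcal/mol plus 17.4 kcal/mol gives -20.9 kcal/mol, which lies 0.4 kcal/mol from the computed -21.3 kcal/mol, inside the class's margin of 1.2 kcal/mol; the nearer estimate is the class's.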